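How does this ring give up carbon monoxide, and how hard is that for it?

Let us begin with the drawing: `c1cc([C:4]2=[CH:3][C:8](=[O:10])[C:7](=[O:1])[O:5]2)ccc1C1CC1>>c1cc([C:4]([CH:3]=[C:8]=[O:10])=[O:5])ccc1C1CC1.[C-:7]#[O+:1]`. The reactant holds a five-membered ring with one oxygen in it. C4 carries the aryl ring, and the para position of that aryl ring bears a cyclopropyl group. C3, next to C4, carries one hydrogen. C8 and C7 are neighbouring carbonyl carbons, with O10 on C8 and O1 on C7. O5 links C7 to C4. Two bonds break, O5-C7 and C7-C8, and C7 leaves with O1.

The step drawn here, read from left to right, is a loss of carbon monoxide from a furan-2,3-dione to an alpha-oxoketene.

Before any numbers, here is what a forecaster working from the structures alone reasoned. The forecaster thought the oxygen lone pairs in the ring would let the electrons move in an orthogonal fashion. It argued that the cost of cleaving both sigma bonds to a carbonyl carbon would be set against the gain of the strong triple bond of carbon monoxide plus the ketene. The forecaster expected O5-C7 to lengthen first. It reasoned that a carbene-like acyl fragment at C7 would be better than the oxygen-centred acylium left by breaking C7-C8 first. The forecaster thought the aryl group would help because O5 would turn into a carbonyl oxygen conjugated with the benzene ring. C7-C8 was expected to follow in the same motion, behind one single transition state. The forecaster judged the transition state to be central because the reorganization would be spread over both bonds. It expected one continuous stage with no intermediate plateau.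

Now let us walk the path itself. For all the numbers along it, the level is B3LYP-D3(BJ)/def2-SVP in the gas phase and the energies are given in electronic energy, unless something else is named; a barrier is counted from the minimum at the reactant end of the path. Bond orders are Wiberg bond orders in the IAO basis.

Take the pair O5-C7 and C7-C8 on the way up: 24% into the stretch of the path in which the bonds change, the electronic energy at B3LYP-D3(BJ)/def2-SVP in the gas phase stands at 21.4 kcal/mol above the minimum at the reactant end of the path; O5-C7 is 1.79 Å long (bond order 0.53), C7-C8 is 1.78 Å long (0.68).

Where does the transition state lie? The transition state lies at 49% of the stretch of the path in which the bonds change. The blind forecast that the transition state would be central does not hold: judged by how far the bond changes have come at the transition state, 68% on average (under 40% early, over 60% late), the transition state is late; the per cent of the stretch says where it lies on the way, which is another measure.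

How high is the climb to it? The calculation comes to a barrier of 28.5 kcal/mol in electronic energy above the minimum at the reactant end of the path at ωB97M-V/def2-TZVP//B3LYP-D3(BJ)/def2-SVP in the gas phase. For the path itself the figure is a barrier of 28.9 kcal/mol in electronic energy above the minimum at the reactant end of the path at B3LYP-D3(BJ)/def2-SVP in the gas phase. The blind forecast of 32.0 kcal/mol for the barrier in electronic energy above the minimum at the reactant end of the path at B3LYP-D3(BJ)/def2-SVP in the gas phase lies 3.1 kcal/mol over the calculated value.

And do the two bonds change one after the other? O5-C7 reaches half of its change at 27% of the stretch of the path in which the bonds change, and C7-C8 reaches half of its change at 43% of that stretch. On the sequence, the blind forecast that O5-C7 would change before C7-C8 along the path holds: along the path O5-C7 changes before C7-C8. As for the shape of the profile, the forecast that the path would run in one stage holds: the path runs in one stage.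

Now return to O5-C7 and C7-C8 on the far side of the transition state: 98% into the stretch of the path in which the bonds change, the electronic energy at B3LYP-D3(BJ)/def2-SVP in the gas phase stands at 24.0 kcal/mol above the minimum at the reactant end of the path; O5-C7 is 2.47 Å long (bond order 0.08), C7-C8 is 2.71 Å long (0.05).

The point at 98% of that stretch is not the path's end: its energy stands 4.1 kcal/mol above the minimum at the product end of the path. The step as a whole comes with a reaction energy of 19.9 kcal/mol in electronic energy between the minima at the two ends of the path at B3LYP-D3(BJ)/def2-SVP in the gas phase. With the geometries unchanged, a better level, ωB97M-V/def2-TZVP, gives this step a reaction energy of +12.9 kcal/mol.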